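In the reaction `c1ccc(CS[C:5]([O:2][CH2:4][CH:9]=[CH2:8])=[S:1])cc1>>c1ccc(CS[C:5](=[O:2])[S:1][CH2:8][CH:9]=[CH2:4])cc1`, the reactant's C5 carries three groups: the sulfur S1 by a double bond, the oxygen O2 by a single bond, and the sulfur of a benzylsulfanyl group. O2 bears an allyl group through its methylene carbon C4, which is joined to the methine carbon C9, and C9 is double-bonded to the terminal methylene carbon C8. As drawn, from left to right, this step is a concerted [3,3] rearrangement of an O-allylic thiono compound to the S-allylic thiolo compound. S1-C8 forms, and S1 bears the allyl group through C8, the carbon that was its terminal methylene. O2-C4 breaks, which leaves O2 bonded to C5 alone. C5-O2 rises to a double bond and S1-C5 drops to a single bond, making C5 a carbonyl carbon between two sulfur atoms. C4-C9 rises to a double bond and C9-C8 drops to a single bond, and C4 ends as the terminal methylene carbon. At the saddle point the six reacting atoms S1, C5, O2, C4, C9 and C8 form a ring in the boat form. Gas phase, electronic energies, barriers from the reactant at its lowest located minimum; the geometries come from B3LYP-D3(BJ)/def2-SVP. At B3LYP-D3(BJ)/def2-SVP this step's barrier is 23.3 kcal/mol, at B3LYP-D3(BJ)/def2-TZVP 21.9 kcal/mol: a move by -1.4 kcal/mol. Eight of ten of the 201 steps of its class computed alike show a move between -2.1 kcal/mol and -0.8 kcal/mol, with a median of -1.4 kcal/mol: this step lies inside that span. For a next step of this class computed alike, add the class's median to its barrier at B3LYP-D3(BJ)/def2-SVP and allow 0.7 kcal/mol either way for the barrier at B3LYP-D3(BJ)/def2-TZVP: of the steps counted, eight of ten or more bear that out. This step's own barriers, 23.3 kcal/mol at B3LYP-D3(BJ)/def2-SVP and 21.9 kcal/mol at B3LYP-D3(BJ)/def2-TZVP, differ by 1.4 kcal/mol; adding the median gives 21.9 kcal/mol and leaves 0.0 kcal/mol: within the allowance. The 201 steps counted include this step.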